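The forecaster saw the drawn structures, the list of changing bonds, the level and the medium; it saw no energy, no length and no bond order from the calculation. The reaction in view is `COc1cccc([C:7]2=[CH:3][C@@H:1](C)[O:2][C:5](=O)[CH2:9]2)c1>>COc1cccc([C:7](/[CH:3]=[CH:1]\C)=[CH2:9])c1.O=[C:5]=[O:2]`. As drawn, from left to right, this step is a retro-hetero-Diels-Alder loss of carbon dioxide from a 3,6-dihydro-2-pyranone to a diene.

The ring of the reactant has six members and holds one oxygen atom. C1 bears the methyl group, C7 bears the methoxyphenyl ring, C9 is a methylene carbon and C5 is the carbonyl carbon. C7 and C3 share the ring double bond. The bonds C9-C5 and C1-O2 break, so the ring opens and carbon dioxide leaves. C9-C7 and C3-C1 rise to double bonds, O2-C5 rises to a double bond, and C7-C3 drops to a single bond.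

From these structures the forecaster reasoned that a six-electron cyclic shift would be allowed and that no intermediate would be needed. It reasoned that two sigma bonds would break while only pi bonds and a small stable molecule would form. It judged that this exchange would fix the height of the barrier, and it guessed a figure for that height. The aryl ring on C7 was thought to ease the step somewhat by conjugating with the nascent diene. The forecaster expected positive charge to build on C1 as C1-O2 stretches. The methyl group and allylic delocalisation toward C3 and C7 should stabilise that charge. O2 should take on carboxylate-like character. C1-O2 should therefore be the more advanced bond. The forecaster reasoned that the methylene C9 would offer less stabilisation of charge. C9-C5 should therefore stay the longer of the two bonds at the saddle point. It guessed a length for each bond. With both bonds partly broken and the new pi system partly formed, the saddle point should lie midway between ring and diene.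

Energies are given in free energy (harmonic, 1 M) at ωB97M-V/def2-TZVP//B3LYP-D3(BJ)/def2-SVP in the gas phase, unless something else is named, and a barrier is counted from the minimum at the reactant end of the path. The calculation assigns the step a reaction energy in free energy (harmonic, 1 M) between the minima at the two ends of the path at ωB97M-V/def2-TZVP//B3LYP-D3(BJ)/def2-SVP in the gas phase that comes to -3.9 kcal/mol. Two continuum treatments enter at this point. Going from the gas phase to a conductor-like polarizable continuum model of acetonitrile at B3LYP-D3(BJ)/def2-SVP, in electronic energy, lowers the barrier, counted from the reactant at its lowest located minimum, by 2.8 kcal/mol. Going from the gas phase to a conductor-like polarizable continuum model of toluene at B3LYP-D3(BJ)/def2-SVP, in electronic energy, lowers the barrier, counted from the reactant at its lowest located minimum, by 1.4 kcal/mol. The height of the climb comes next. Keeping the structures of the saddle point and of the minima on both sides as B3LYP-D3(BJ)/def2-SVP gave them, the barrier in free energy (harmonic, 1 M) above the minimum at the reactant end of the path in the gas phase is 37.7 kcal/mol at B3LYP-D3(BJ)/def2-SVP, 36.6 kcal/mol at B3LYP-D3(BJ)/6-31G(d), 44.2 kcal/mol at M06-2X/6-311+G(d,p), 40.8 kcal/mol at PBE0-D3(BJ)/def2-TZVP and 44.3 kcal/mol at ωB97M-V/def2-TZVP. The blind forecast of 35.0 kcal/mol for the barrier in free energy (harmonic, 1 M) above the minimum at the reactant end of the path at ωB97M-V/def2-TZVP//B3LYP-D3(BJ)/def2-SVP in the gas phase lies 9.3 kcal/mol under the calculated value.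

Attention moves to the geometry of the breaking bonds. The optimised structures place C9-C5 at 1.52 Å at the reactant end of the path and C9-C5 at 1.71 Å at the transition state. The forecast of 2.25 Å for C9-C5 is 0.54 Å longer than the calculated value. For the other breaking bond the computed geometry has C1-O2 at 1.44 Å at the reactant end of the path and C1-O2 at 2.29 Å at the transition state. The forecast of 2.05 Å for C1-O2 is 0.24 Å shorter than the calculated value. The guess that C9-C5 would stay the longer breaking bond at the saddle point does not hold.

The path has a single stage, and its summit carries a single imaginary frequency of 435i cm-1. Of the stretching of the two breaking bonds in the imaginary mode, C1-O2 makes up 56%. Where bonding is concerned, charges are IAO charges and bond orders are Wiberg bond orders in the IAO basis, at B3LYP-D3(BJ)/def2-SVP. Across the breaking bonds stand C9-C5 with a bond order of 0.67 at the transition state and C1-O2 with a bond order of 0.22. The carbon-carbon links of the chain appear as C9-C7 with a bond order of 1.21, C3-C1 with a bond order of 1.48 and C7-C3 with a bond order of 1.38. The departing carbon dioxide unit has O2-C5 with a bond order of 1.50. C9-C5 has covered 30% of the way to its product bond order, and C1-O2 has covered 75% of the way to its product bond order. At the transition state, C1-O2 is further along than C9-C5. The two breaking bonds have made 53% of their change in bond order on average at the transition state. The blind forecast that the transition state would be central holds: the saddle point is central.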